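`[CH3:1][OH:9].C[C@H](Br)[CH:3]=[O:4]>>[CH2:1]=[O:9].C[C@H](Br)[CH2:3][OH:4]`

`[CH3:1][OH:9].C[C@H](c1ccoc1)[CH:3]=[O:4]>>[CH2:1]=[O:9].C[C@H](c1ccoc1)[CH2:3][OH:4]`

One class holds both reactions shown: taken from left to right as drawn, either one is an uncatalysed transfer of two hydrogens from an alcohol to a carbonyl group.

In both the bromo member and the 3-furyl member, methanol stands on the left-hand side and formaldehyde on the right-hand side. Methanol carries H1 on C1 and H9 on O9. Its partner on the left-hand side of each member is an aldehyde, with C3 as the carbonyl carbon and O4 as the carbonyl oxygen; the partner on the right-hand side is the primary alcohol built on the same carbon skeleton. The bonds H1-C3 and H9-O4 exist only on the right-hand side, and the bonds H1-C1 and O9-H9 exist only on the left-hand side. C1-O9 rises to a double bond, and C3-O4 drops to a single bond. The one group changed between the members is a bromine atom in the bromo member and a 3-furyl group in the 3-furyl member. The 3-furyl group is a five-membered ring of four carbons and one oxygen, attached through a ring carbon that has no bond to the ring oxygen. On each side of each reaction, this group stands on the carbon bonded to C3, so it sits next to an atom whose bonds change and on none of these atoms itself.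

The reaction energies compared come from the single level B3LYP-D3(BJ)/def2-SVP, for the gas phase; right-hand side less left-hand side, taken between the separate, relaxed molecules of the two sides: that is either member's reaction energy; lower means more negative or less positive, and a lower member is named only where the two differ by more than 1.0 kcal/mol; the same structures, optimised at B3LYP-D3(BJ)/def2-SVP, are used for both kinds of energy, and the harmonic frequencies come from that level; each free energy is that of ideal gases at 1 atm and 298.15 K.

In electronic energy the reaction energy of the bromo member is 1.4 kcal/mol and that of the 3-furyl member 3.7 kcal/mol: a difference of 2.3 kcal/mol, and the bromo member lies lower.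

In free energy the bromo member shows a reaction energy of 2.4 kcal/mol, the 3-furyl member one of 4.9 kcal/mol; the difference comes to 2.5 kcal/mol, and the lower value belongs to the bromo member.

Subtracting the bromo member's reaction energy from the 3-furyl member's gives the energy of a formal exchange: the 3-furyl member's reaction forwards, the bromo member's backwards.

From electronic energy to free energy, +1.0 kcal/mol is the shift of the bromo member's reaction energy and +1.2 kcal/mol that of the 3-furyl member's; the difference between the two changes by 0.2 kcal/mol, from +2.3 kcal/mol to +2.5 kcal/mol.

In this class, where 242 pairs of 215 reactions are counted, the median sizes are 0.9 kcal/mol for the shift of a reaction energy and 0.4 kcal/mol for the change of a difference; in eight pairs out of ten the change stays at 0.9 kcal/mol or less; a lower member is named in electronic energy in 153 pairs; in free energy that member stays lower in 142, gives way in none, and the call is too close in 11; this pair was itself counted.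

On a further pair from this class, no correction is applied: the difference in electronic energy is taken over in free energy, and eight times out of ten that misses by 0.9 kcal/mol or less; of the 153 ranked pairs the ranking survives in 142; for a single reaction energy the median shift is 0.9 kcal/mol, two times the difference's 0.4 kcal/mol or more; the accuracy of the harmonic treatment is not what these counts test.

This pair: a change of 0.2 kcal/mol in the difference, within the 0.9 kcal/mol that covers eight pairs in ten; in electronic energy as in free energy, the lower reaction energy belongs to the bromo member.

How often such an estimate holds was counted on some computed cases of the class; for further cases it may hold less often.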